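`[H]/N=C(N)/[C:8](C)=[C:9](\[NH2:3])[CH3:1]`

C1-C8 forms and C1-C9 breaks: that is the whole of the drawn change in connectivity, a methyl group that leaves one carbon and ends on its neighbour. The reactant is `[H]/N=C(N)/[C:8](C)=[C:9](\[NH2:3])[CH3:1]`. In it C9 carries the methyl carbon C1 and the amino nitrogen N3, and C9 is joined to C8 by a double bond. C8 bears a methyl group of its own and the amidine carbon.

The product is `[H]/N=C(\N)[C:8](C)([C-:9]=[NH2+:3])[CH3:1]`. Here C8 holds two methyl groups, the amidine carbon and C9. C9 is drawn with a negative formal charge and a double bond to N3, which is drawn with a positive one. In the drawing C8-C9 drops to a single bond and C9-N3 rises to a double bond.

What does the moving carbon pass through? C1, C8 and C9 are the three atoms it has to deal with, and at the transition state they form a ring of three. N3 is the labelled atom outside that ring, and its bond to C9 is the changing bond that lies outside it.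

Three things are open. Where on the way does the energy reach its top? How do the two bonds to C1 stand relative to each other there? How high is the top?

Two conventions are needed to follow the path. On the bonds, by bond order is meant the Wiberg bond order in the IAO basis, by charge the IAO charge. On the energies, barriers are counted from the minimum at the reactant end of the path; unless something else is named they are given in electronic energy, in the gas phase, at B3LYP-D3(BJ)/def2-SVP.

Does the methyl shift pause anywhere? In the calculation the path has a single stage.

Where is the top? Along this path the transition state comes at 47% of the stretch of the path in which the bonds change. The thing to look at in the molecule there is C1 and its two distances, one to the carbon it leaves and one to the carbon it goes to: at 47% of the stretch of the path in which the bonds change the electronic energy at B3LYP-D3(BJ)/def2-SVP in the gas phase is 85.3 kcal/mol above the minimum at the reactant end of the path, with C1-C8 at 1.98 Å (bond order 0.47), C1-C9 at 1.89 Å (0.51).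

How do the two bonds compare at that point? By the computed bond orders, C1-C9 and C1-C8 are about equally far along at the transition state. As for the place of the saddle point, judged by how far the bond changes have come, the transition state is central.

What does the ring of three look like further toward the product end? The same two distances from C1 are the ones to read again, and the energy beside them: at 74% of the stretch of the path in which the bonds change the electronic energy at B3LYP-D3(BJ)/def2-SVP in the gas phase is 73.6 kcal/mol above the minimum at the reactant end of the path, with C1-C8 at 1.80 Å (bond order 0.78), C1-C9 at 2.04 Å (0.19).

How high is the top, then? The shift of the methyl group has an 85.3 kcal/mol barrier in electronic energy above the minimum at the reactant end of the path at B3LYP-D3(BJ)/def2-SVP in the gas phase. On the same geometries the second level of theory gives an 82.8 kcal/mol barrier in electronic energy above the minimum at the reactant end of the path at ωB97M-V/def2-TZVP//B3LYP-D3(BJ)/def2-SVP in the gas phase.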